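`Cl[c:3]1o[cH:4][cH:6][cH:1]1.O=C1C=CC(=O)[CH:7]=[C:9]1F`

The ring of atoms in which the bonds change runs through six carbons, C3, C1, C6, C4, C9 and C7, which belong to the two molecules on the left of this reaction: `Cl[c:3]1o[cH:4][cH:6][cH:1]1.O=C1C=CC(=O)[CH:7]=[C:9]1F>>O=C1C=CC(=O)[C@H:7]2[C@@:3]3(Cl)O[C@H:4]([CH:6]=[CH:1]3)[C@@:9]12F`. As drawn, from left to right, this step is a Diels-Alder reaction. One of the two molecules is a furan, a five-membered ring of four carbons and one oxygen, drawn with double bonds at C3-C1 and C6-C4. Chlorine sits on C3, one of the two carbons next to the oxygen, and C4, the other, carries a hydrogen, as do C1 and C6. The second molecule is a benzoquinone, a six-membered carbon ring with two carbonyl groups. Its double bond C7-C9 carries fluorine on C9 and a hydrogen on C7. On the right stands one molecule. The new bond C3-C7 joins the chlorine-bearing carbon to the hydrogen-bearing end of C7-C9, and the new bond C4-C9 joins the hydrogen-bearing furan carbon to the fluorine-bearing end. C3-C1, C6-C4 and C7-C9 each drop to a single bond. C1-C6 rises to a double bond. The product is tricyclic: the oxygen bridges C3 and C4 across the new six-membered carbon ring, and that ring shares C7-C9 with the ring of the two carbonyl groups. The halogen-bearing carbons C3 and C9 are separated by C7. C3, C4, C7 and C9 are four stereocentres, each drawn with a defined configuration. Energies, geometries and harmonic frequencies alike come from B3LYP-D3(BJ)/def2-SVP, gas phase; for both reaction energies the reactant side's energy is taken off the product side's: a difference between the separate, relaxed molecules of the two sides; in this class two molecules become one; each species counts as an ideal gas at 1 atm, 298.15 K. The correction of this step is +16.6 kcal/mol: its reaction energy is -5.8 kcal/mol in electronic energy and 10.8 kcal/mol in free energy. The entropy term alone comes to +14.8 kcal/mol: the product is one molecule where two moved and turned freely, and that motion is now vibration; beside the entropy term stands +1.8 kcal/mol of zero-point energy and thermal enthalpy. Leaving the class aside and counting all 22,021 computed steps in which two molecules become one, none larger than 28 non-hydrogen atoms, +18.1 kcal/mol is the median correction, and from +16.1 kcal/mol to +19.7 kcal/mol lie four in five; so a step of no known class is estimated by its electronic reaction energy plus 18.1 kcal/mol, with 2.0 kcal/mol as the margin. The margin is too narrow for some kinds of joining, though, whose correction is only about 15 kcal/mol. +18.9 kcal/mol is the median correction of 4,078 counted steps of this one class; four in five of them lie from +17.3 kcal/mol to +19.7 kcal/mol; this step lies under that range. To estimate the reaction energy in free energy of a further step of this class, add 18.9 kcal/mol to its electronic reaction energy and allow 1.6 kcal/mol, as far as that range reaches from the median; neither margin says how accurate a reaction energy is at this level: each measures the spread of the correction. Here the rule by the count of molecules yields 12.3 kcal/mol and the calculation 10.8 kcal/mol: a gap of 1.5 kcal/mol, inside that rule's margin of 2.0 kcal/mol. By the class's rule the estimate is -5.8 kcal/mol plus 18.9 kcal/mol, or 13.1 kcal/mol: a gap of 2.3 kcal/mol to the computed 10.8 kcal/mol, outside that rule's margin of 1.6 kcal/mol; of the two the rule by the count of molecules lands nearer.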